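`CC(C)/[CH:2]=[S+:3]/[O-:5].CN(C)C(=O)[CH:9]=[CH2:4]`

How high is the barrier when this sulfine adds to this alkene, and what can I carry over to a next step of the same class?

Let us start with what the drawing shows. An isopropyl group and one hydrogen sit on C2 of the sulfine `CC(C)/[CH:2]=[S+:3]/[O-:5]`. C2 is double-bonded to S3, which carries a formal positive charge and holds O5, which carries a formal negative charge. In the alkene `CN(C)C(=O)[CH:9]=[CH2:4]`, a dimethylamide group and one hydrogen sit on C9, the group joined through its carbonyl carbon, while C4 is a methylene end with two hydrogens. With these labels, the whole step is `CC(C)/[CH:2]=[S+:3]/[O-:5].CN(C)C(=O)[CH:9]=[CH2:4]>>CC(C)[C@@H:2]1[S:3][O:5][CH2:4][C@H:9]1C(=O)N(C)C`.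

The step drawn here, read from left to right, is a 1,3-dipolar cycloaddition of a sulfine (a thiocarbonyl oxide) to an alkene.

Now take the atoms one pair at a time. The sulfine offers the chain C2, S3 and O5, and the alkene offers C9 and C4. Two bonds form: C2-C9 joins the carbon bearing the isopropyl group to the carbon bearing the dimethylamide group, and O5-C4 joins the oxygen to the methylene end. C2-S3 drops to a single bond, and C9-C4 drops to a single bond. The isopropyl group, the carbonyl group and the two methyl groups on nitrogen stay as drawn.

The product `CC(C)[C@@H:2]1[S:3][O:5][CH2:4][C@H:9]1C(=O)N(C)C` holds a new five-membered ring with sulfur and oxygen as neighbours, and the formal charges on S3 and O5 are gone. C2 and C9 are drawn as stereocentres, each keeping its own group and one hydrogen.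

Geometries from B3LYP-D3(BJ)/def2-SVP; on them electronic energies in the gas phase, barriers from the separated molecules. The path computed for this step runs through the exo saddle point. This step's barrier is 5.6 kcal/mol at B3LYP-D3(BJ)/def2-SVP and 17.8 kcal/mol at ωB97M-V/def2-TZVP: it moves by +12.2 kcal/mol. That move has a median of +11.7 kcal/mol in its class (423 steps computed alike) and runs from +10.7 kcal/mol to +12.6 kcal/mol in eight of ten: this step lies inside that span. Add the class's median to a barrier at B3LYP-D3(BJ)/def2-SVP: in eight of ten or more of these steps the sum lay within 1.0 kcal/mol of the barrier at ωB97M-V/def2-TZVP; on a next step of the class allow for as much. On this step itself 5.6 kcal/mol with the median added gives 17.3 kcal/mol, 0.5 kcal/mol from the 17.8 kcal/mol at ωB97M-V/def2-TZVP: within that allowance.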